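`[CH:8]#[N+:1][O-:4].c1coc([C:2]#[N:3])n1>>c1coc(-[c:2]2[o:4][n:1][cH:8][n:3]2)n1`

`C=C[C:8]#[N+:1][O-:4].c1coc([C:2]#[N:3])n1>>C=C[c:8]1[n:1][o:4][c:2](-c2ncco2)[n:3]1`

The two reactions drawn here belong to one class: read from left to right, each is a 1,3-dipolar cycloaddition of a nitrile oxide to a cyano group.

The hydrogen member and the vinyl member share the same cyano partner: an oxazole ring, whose five atoms are three carbons, one nitrogen and one oxygen, carries a cyano group, C2 triple-bonded to N3, on the ring carbon between its nitrogen and its oxygen. Both also use the same reacting unit in the other molecule, a nitrile oxide in which C8 is triple-bonded to N1, and N1, with a positive formal charge, is singly bonded to O4, with a negative formal charge. Two bonds form in each reaction, C8-N3 and O4-C2, and no bonded pair of atoms comes apart. The triple bonds C8-N1 and N3-C2 each drop to a double bond in the drawn product. One group differs: the hydrogen member has a hydrogen atom on C8, and the vinyl member has a vinyl group there, joined through one of its two alkene carbons. That group sits directly on an atom that gains a bond. Each product holds a new five-membered oxadiazole ring, running O4, C2, N3, C8, N1 and closing back on O4, with the untouched oxazole ring attached at C2 and the hydrogen atom or the vinyl group at C8.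

For either member a barrier is the height above the separated molecules; gaps of 1.0 kcal/mol or less are left uncalled; the barriers are given at B3LYP-D3(BJ)/def2-SVP, in the gas phase, all of them; the geometries come from B3LYP-D3(BJ)/def2-SVP for both kinds of energy, the harmonic frequencies from the same level; the free energies are for 298.15 K, each molecule taken as an ideal gas at 1 atm; the free energy, unlike the electronic energy, counts that two separate molecules give up free motion to reach one saddle point. In electronic energy one finds a barrier of 12.6 kcal/mol for the hydrogen member and of 9.1 kcal/mol for the vinyl member; the vinyl member's is the lower by 3.5 kcal/mol. The hydrogen member's barrier stands at 23.8 kcal/mol and the vinyl member's at 21.5 kcal/mol in free energy: the vinyl member has the lower barrier, by 2.3 kcal/mol. The hydrogen member's barrier moves by +11.2 kcal/mol from electronic energy to free energy, the vinyl member's by +12.4 kcal/mol; the gap, the vinyl member's barrier less the hydrogen member's, goes from -3.5 kcal/mol to -2.3 kcal/mol: a move of 1.2 kcal/mol. With 60 pairs of 45 reactions of this class counted, a single barrier moves by a median of 12.4 kcal/mol, the gap of a pair by a median of 0.7 kcal/mol, signs left aside; eight of ten gaps stay within 1.2 kcal/mol; counted over the 44 pairs whose gap is called in electronic energy: the same order in free energy in 36, the other order in none, too close to call in 8; this pair is one of those counted. Should a further pair of this class come up, what the gap is in electronic energy serves as the estimate in free energy, and eight of ten stay within 1.2 kcal/mol of that; the barriers themselves move at least twice as far: 12.4 kcal/mol in the median against 0.7 kcal/mol; how true the harmonic treatment is lies outside these numbers. This pair's own move of the gap, 1.2 kcal/mol, lies within the 1.2 kcal/mol that covers eight cases of ten; and the order stands: the lower barrier is the vinyl member's in electronic energy and in free energy.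

How often such an estimate holds was counted on some computed cases of the class; for further cases it may hold less often.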